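The forecaster had the drawn structures of both molecules, the bonds that change, and the method and medium to be used. It had no geometry, no energy and no charge from any calculation.

What do the drawings show? Partner A is `[CH2-:1]/[N+:2](C)=[CH:9]\C#N`, which bears C1, N2 and C9, and partner B is `C[C:5]#[C:6]C(F)(F)F`, which bears C5 and C6. In partner A the nitrogen N2 carries a formal positive charge and a methyl group. On one side of it stands the methylene carbon C1 with a formal negative charge, on the other C9, which bears a hydrogen and the cyano group. In partner B a triple bond joins C5, which carries a methyl group, to C6, which carries the trifluoromethyl group. C1-C5 forms and C9-C6 forms, so a ring closes. The product ring has five members and keeps one double bond, between the two carbons that came from partner B.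

Which ends would pair most eagerly? The forecaster reasoned that the cyano group spreads negative charge at C9, and that C1 would therefore be the more nucleophilic terminus. It reasoned that the trifluoromethyl group draws density toward C6, so that an incoming nucleophile should choose C5. The forecaster concluded that the C1-C5 contact would be the tighter of the two at the saddle point, and that C9-C6 would still be the longer one.

How high should the climb be? The forecaster thought that both partners are reactive toward each other. It expected the cyano group to temper partner A, and it judged partner B to be only partly activated. Its guessed barrier was meant to weigh these two views against each other.

Where on the path should the saddle point lie? The forecaster reasoned that two new sigma bonds should release much energy, and it expected an early transition state with both contacts still long.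

Now the geometry. The optimised saddle point has C9-C6 at 2.46 Å at the transition state. The forecast of 2.60 Å for C9-C6 came out 0.14 Å too long, which counts as a hit.

The other contact is the one at the methylene end, where the same structure shows C1-C5 at 2.43 Å. For this distance, the forecast of 2.20 Å for C1-C5 came out 0.23 Å too short. For scale, the finished ring has C9-C6 at 1.52 Å at the product end of the path and C1-C5 at 1.51 Å.

How far have the bonds changed by then? A convention comes in here: charges are IAO charges and bond orders are Wiberg bond orders in the IAO basis, at B3LYP-D3(BJ)/def2-SVP. By this count the bond order of C9-C6 at the transition state, 0.19, and that of C1-C5, 0.23, are about the same. The bonds inside the partners can be asked about too: the calculation finds a C6-C5 bond order of 2.52 at the transition state and a C1-N2 bond order of 1.40. Over both new bonds, the two forming bonds have made 21% of their change in bond order on average. As to the place of the saddle point on the path, the blind forecast that the transition state would be early holds: the transition state is early.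

Does charge pass between the molecules? In the computed structure partner A has given up 0.14 e of charge at the transition state, and partner B has taken up 0.14 e of charge at the transition state.

What remains is the energy. The convention is this: barriers are counted from the complex of the two partners; unless something else is named they are given in free energy (low modes after Grimme, 1 M), in the gas phase, at ωB97M-V/def2-TZVP//B3LYP-D3(BJ)/def2-SVP. Across the whole step the two minima are separated by a reaction energy in free energy (low modes after Grimme, 1 M) between the minima at the two ends of the path at ωB97M-V/def2-TZVP//B3LYP-D3(BJ)/def2-SVP in the gas phase that comes to -64.7 kcal/mol. The climb to the saddle point comes out as a barrier in free energy (low modes after Grimme, 1 M) above the complex of the two partners at ωB97M-V/def2-TZVP//B3LYP-D3(BJ)/def2-SVP in the gas phase that comes to 10.9 kcal/mol. Set against that number, the blind forecast of 15.0 kcal/mol for the barrier in free energy (low modes after Grimme, 1 M) above the complex of the two partners at ωB97M-V/def2-TZVP//B3LYP-D3(BJ)/def2-SVP in the gas phase came out 4.1 kcal/mol too high.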